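`Cl[C:6]#[N+:5][O-:9].COC(=O)[C:3]1=[CH:1]C(=O)C=CC1=O`

The ring in which everything happens has five atoms: C6, N5 and O9 from the first partner, C3 and C1 from the second. The three-atom piece is `Cl[C:6]#[N+:5][O-:9]`, a linear chain with a chlorine on C6, a formal positive charge on N5 and a formal negative charge on O9. The two-atom piece is the ring double bond of `COC(=O)[C:3]1=[CH:1]C(=O)C=CC1=O`, where C3 carries the methyl ester group and C1 carries a hydrogen; each of these two carbons sits next to a ring carbonyl group. The product is `COC(=O)[C@@:3]12C(=O)C=CC(=O)[C@@H:1]1[O:9][N:5]=[C:6]2Cl`.

Reading the drawings side by side gives the list of changes. C6-C3 forms and O9-C1 forms, and these two new bonds close the five-membered ring onto the six-membered one. C6-N5 drops to a double bond, and C3-C1 drops to a single bond. C3 ends up as a carbon with four carbon neighbours, bearing the ester group at the ring fusion, and the chlorine stays on C6.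

That leaves the questions a drawing cannot settle. How high is the climb? Where on the way does the top lie? Does the path pass through any resting place, or does it go through in one sweep? And how far have the two new bonds come at each point along the way?

Two conventions are needed for what comes next. For the energies, barriers are counted from the complex of the two partners; unless something else is named they are given in electronic energy, in the gas phase, at B3LYP-D3(BJ)/def2-SVP. For the bonds, charges are IAO charges and bond orders are Wiberg bond orders in the IAO basis.

Start on the reactant side and look at the two gaps that have to close, carbon to carbon and oxygen to carbon. 25% into the stretch of the path in which the bonds change, the electronic energy at B3LYP-D3(BJ)/def2-SVP in the gas phase stands at 8.9 kcal/mol above the complex of the two partners; C6-C3 is 2.38 Å long (bond order 0.15), O9-C1 is 2.31 Å long (0.17).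

Where is the top from here? In the calculation, the transition state lies at 35% of the stretch of the path in which the bonds change, and judged by how far the bond changes have come, the transition state is early. The climb itself comes out as a 9.6 kcal/mol barrier in electronic energy above the complex of the two partners at B3LYP-D3(BJ)/def2-SVP in the gas phase. A single-point energy on the same geometries gives a 12.4 kcal/mol barrier in electronic energy above the complex of the two partners at ωB97M-V/def2-TZVP//B3LYP-D3(BJ)/def2-SVP in the gas phase.

How do the two new bonds stand relative to each other on the way across? The computed path says that C6-C3 is half changed at 53% of the stretch of the path in which the bonds change, and that O9-C1 is half changed at 55% of that stretch. As for resting places, the path runs in one stage.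

What remains is the product end. The things to look at there are again the same two contacts, now as ring bonds of the new heterocycle, and the energy of the system relative to where it started. 99% into the stretch of the path in which the bonds change, the electronic energy at B3LYP-D3(BJ)/def2-SVP in the gas phase stands at 27.1 kcal/mol below the complex of the two partners; C6-C3 is 1.58 Å long (bond order 0.90), O9-C1 is 1.53 Å long (0.86).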